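I start from the drawing: `C1(=O)[C@H]([C@H](O)CC)[C@H]2[C@@H](C)CC[C@@H]([C:9](C(=O)OC)=[CH2:5])CC2=C1C.[C:7](F)(F)F>>CC[C@@H](O)[C@H]1C(=O)C(=C2[C@@H]1[C@@H](C)CC[C@@H]([C:9]([CH2:5][C:7](F)(F)F)C(OC)=O)C2)C`

C9 carries the ester group and a ring carbon. C9 is double-bonded to C5, and C5 is the bare methylene end. C7 is the radical carbon, and it bears three fluorines. So C5-C7 forms, and C5-C9 falls to a single bond. In the product, C9 is the radical carbon.

The drawing shows an attack of a carbon radical at the unsubstituted end of an alkene that bears a carbonyl group.

Now what the structures promise. The forecaster reasoned that the step should be strongly exothermic, with a strong sigma bond gained and only a pi bond lost. It reasoned that such a step should have an early transition state. The C5-C7 distance should be long there. The forecaster judged that the ester group would slightly weaken the polar match with this electrophilic radical. It argued that stabilisation of the developing radical at C9 should compensate. Giving up part of the weak attraction between the partners should add a little to the barrier.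

Now I commit to the geometry. I take C5-C9 across the three pictures: the computation shows C5-C9 of length 1.33 Å in the path's first minimum, C5-C9 at 1.34 Å at the saddle point and C5-C9 at 1.50 Å at the path's product end. For the new bond, the optimised structures have a C5-C7 length of 2.51 Å at the saddle point and C5-C7 at 1.52 Å at the product end.

The blind forecast of 2.35 Å for C5-C7 at the saddle proved 0.16 Å too short.

Next, the energy. Numbers mean gas-phase electronic energy, measured from the partners' complex. The structures and energies come from OrbMol v2, a neural network potential.

The climb comes out as a 2.3 kcal/mol barrier. I write that down. For the step as a whole, I note a -39.4 kcal/mol reaction energy, between the path's two minima. A single arrangement and conformer of the partners was followed, and a lower one may exist.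

The blind guess of 3.0 kcal/mol for the barrier was 0.7 kcal/mol too high. The potential aims to copy ωB97M-V in def2-TZVPD.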